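`O=[C:8]=[C:5](F)F.CC[C:1]#[C:4]C[Si](C)(C)C`

C5-C4 and C8-C1 are the two bonds to make, and no atom has to part from another, in this drawing: `O=[C:8]=[C:5](F)F.CC[C:1]#[C:4]C[Si](C)(C)C>>CC[C:1]1=[C:4](C[Si](C)(C)C)[C:5](F)(F)[C:8]1=O`.

The step drawn here, read from left to right, is a [2+2] cycloaddition of a ketene with an alkyne to a cyclobutenone.

The left side has two separate molecules. The ketene `O=[C:8]=[C:5](F)F` has two carbons: C8 carries the oxygen and C5 carries both fluorines. The alkyne `CC[C:1]#[C:4]C[Si](C)(C)C` has its triple bond between C1 and C4, with an ethyl group on C1 and a trimethylsilylmethyl group on C4. The silicon stands one carbon away from C4 and is not a reacting atom.

The right side has one molecule, `CC[C:1]1=[C:4](C[Si](C)(C)C)[C:5](F)(F)[C:8]1=O`, built on a four-membered carbon ring. In the new bond C5-C4, the fluorine-bearing carbon of the ketene joins the alkyne carbon that holds the trimethylsilylmethyl group. In the new bond C8-C1, the ketene carbon that holds the oxygen joins the alkyne carbon that holds the ethyl group. Nothing is lost outright, but two bonds give up part of their drawn order. C5-C8, double in the ketene, drops to a single bond. C1-C4, triple in the alkyne, becomes a double bond inside the ring. The ring ketone is at C8, and the two fluorines are on the neighbouring ring carbon, C5.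

Both reaction energies are taken between the separate, relaxed molecules of the two sides, the reactant side's energy being taken off the product side's; everything here is at B3LYP-D3(BJ)/def2-SVP in the gas phase, the geometries and harmonic frequencies too; in this class two molecules become one; each species counts as an ideal gas at 1 atm, 298.15 K; what is called the entropy term is minus the temperature times the change of entropy: plus where entropy is lost, minus where it is gained.

In electronic energy the reaction energy is -79.3 kcal/mol, in free energy -60.2 kcal/mol: this step's correction comes to +19.1 kcal/mol.

Two molecules end as one, so free motion has turned into vibration: the entropy term alone comes to +16.2 kcal/mol; beside the entropy term stands +2.9 kcal/mol of zero-point energy and thermal enthalpy.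

Over all 30,148 computed steps in which two molecules become one, whatever their class, none larger than 28 non-hydrogen atoms, the median correction is +18.1 kcal/mol, four in five from +16.0 kcal/mol to +19.8 kcal/mol; for a step whose class is not counted, that gives the rule by the count of molecules: electronic reaction energy plus 18.1 kcal/mol, margin 2.1 kcal/mol. That margin comes from the classes counted, most of them cycloadditions, and does not hold for every class: many steps that join two molecules add only about 15 kcal/mol.

In this one class 108 steps are counted: median correction +16.4 kcal/mol, four fifths of them between +15.1 kcal/mol and +18.1 kcal/mol; this step's own correction lies over that range.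

To estimate the reaction energy in free energy of a further step of this class, add 16.4 kcal/mol to its electronic reaction energy and allow a margin of 1.7 kcal/mol (how far that range reaches from its median: at least four in five of the counted steps stay within that margin); it is the correction's spread that the margin measures: how accurate the reaction energy is at this level is another matter.

For this step the count of molecules alone leads to -61.2 kcal/mol, the calculation to -60.2 kcal/mol: a gap of 1.0 kcal/mol, inside the count's margin of 2.1 kcal/mol.

By the class's median, -79.3 kcal/mol plus 16.4 kcal/mol, the estimate for this step is -62.9 kcal/mol: a gap of 2.7 kcal/mol to the computed -60.2 kcal/mol, outside the class's margin of 1.7 kcal/mol; the nearer estimate is the one by the count of molecules.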